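The first partner, `CC/[CH:3]=[N+:1](/C)[O-:2]`, carries an ethyl group on C3, a methyl group on N1, a formal positive charge on N1 and a formal negative charge on O2. The second partner, `N#C[C:5](C#N)=[CH2:4]`, is an alkene with two unlike ends. C4 is a plain methylene end, and C5 bears both cyano groups.

The product `CC[C@H:3]1[N:1](C)[O:2][C:5](C#N)(C#N)[CH2:4]1` shows where these atoms end up. C3-C4 forms and O2-C5 forms, so a five-membered ring closes. In the drawing C3-N1 drops to a single bond, and C4-C5 drops to a single bond as well. The ethyl group stays on C3, the methyl group stays on N1, and the two cyano groups now stand on the ring carbon next to the oxygen.

Several things are open. Do the two new bonds grow side by side, or does one of them run in front of the other? Where on the path does the transition state stand? How high is the barrier?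

Two conventions are needed for what comes next. On how a bond is gauged, bond orders are Wiberg bond orders in the IAO basis. On energies, unless something else is named, an energy here is an electronic energy at B3LYP-D3(BJ)/def2-SVP in the gas phase, and a barrier is counted from the complex of the two partners.

The place to look on the way up is the pair of gaps that must close, one between the ethyl-bearing carbon and the methylene end, the other between the oxygen and the dicyano carbon. In the calculation, 24% into the stretch of the path in which the bonds change, the electronic energy at B3LYP-D3(BJ)/def2-SVP in the gas phase stands at 6.5 kcal/mol above the complex of the two partners; C3-C4 is 2.23 Å long (bond order 0.28), O2-C5 is 2.51 Å long (0.12).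

Where does the top of the path lie? The computed path has it that the transition state comes at 37% of the stretch of the path in which the bonds change.

How high is that top? The path's own level yields a barrier in electronic energy above the complex of the two partners at B3LYP-D3(BJ)/def2-SVP in the gas phase that comes to 8.0 kcal/mol. A single-point energy on the same geometries puts beside it a barrier in electronic energy above the complex of the two partners at ωB97M-V/def2-TZVP//B3LYP-D3(BJ)/def2-SVP in the gas phase that comes to 12.2 kcal/mol.

Beyond the top the same two contacts are the thing to watch, now on the side of the ring. What does each of them look like there, and where does the energy stand against the complex? On the product side, 76% into the stretch of the path in which the bonds change, the electronic energy at B3LYP-D3(BJ)/def2-SVP in the gas phase stands at 0.6 kcal/mol below the complex of the two partners; C3-C4 is 1.60 Å long (bond order 0.89), O2-C5 is 1.97 Å long (0.50).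

Is there more than one stage in all this? According to the bond orders, along the path the bonds change in one stage.

That leaves the question of sequence between the carbon-carbon contact and the oxygen-carbon contact. Each has a point at which its change is midway. For the carbon-carbon bond, C3-C4 is half changed at 37% of the stretch of the path in which the bonds change. For the bond to oxygen, O2-C5 is half changed at 73% of that stretch. As for the sequence, along the path O2-C5 lags behind C3-C4.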